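How high is the barrier for this step, you ask? Let us begin with the drawing and come to the energy once we have read it. Here is the step: `[CuH:4]<-1<-2(<-[CH:5](Cn3/c(=N/N=C/c4ccc([N+]([O-])=O)s4)scc3-c3ccccc3)=[CH2:1]2)<-[P:3](C(C)C)(C(C)C)CC[P]1(C(C)C)C(C)C>>[Cu:4]<-1([C@H:5]([CH3:1])Cn2/c(scc2-c2ccccc2)=N/N=C/c2sc([N+](=O)[O-])cc2)<-[P:3](C(C)C)(CC[P]1(C(C)C)C(C)C)C(C)C`. Arrows in the drawing mark ligand atoms that lend electrons to the metal, and neighbouring carbons with arrows are held side-on as one unit. The step is the shift of a hydride from copper to the end carbon of a bound alkene. In the drawing C1-H4 forms, and Cu4-H4 and Cu4-C1 break. Look first at what sits on the metal. At the start Cu4 bears bis(diisopropylphosphino)ethane. Its two phosphorus atoms, P3 among them, complete a five-membered ring with Cu4. The same copper carries H4 and holds the alkene C5-C1 side-on. C5 bears a side chain that ends in a five-membered sulfur ring with a nitro group. After the step, C5 is singly bonded to Cu4, and C1 has become a methyl group.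

Which alkene carbon takes H4? The drawing fixed the direction of addition, the calculation did not choose it, and the direction with Cu4 on C1 is not covered here. Did the calculation test another reactive site? No other reactive group of the molecule was tested. Do the steps around this one enter the picture? The other steps of the cycle were not calculated. Which spin state applies? All three points were computed with paired spins, as a singlet. A neural network potential named OrbMol v2 supplied the geometries and energies; OrbMol v2 was fitted to ωB97M-V/def2-TZVPD, and a small network taught at that level on like steps corrected energies and geometries alike.

Now let the lengths tell the shape. Cu4-H4 is 1.59 Å before the step and 1.61 Å at the transition state. Cu4-C1 is 2.11 Å before the step and 2.08 Å in the transition state. At the transition state C1-H4 measures 1.70 Å. Before the step C5-C1 is 1.37 Å, at the saddle point 1.42 Å. Cu4-P3 comes to 2.25 Å at the saddle. Bond lengths at the end are left out, as too few were checked.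

Now we can answer your question. Energies are gas-phase electronic energy, measured from the starting minimum. The path crosses a saddle point 9.4 kcal/mol above the start. The barrier is that of a single starting conformer. The end lies 17.4 kcal/mol below the start. The step also carries a return barrier of 26.8 kcal/mol. The electronic energies hold no zero-point energy, while a hydrogen moves in this step.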